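The bonds to make and break can be read from `C[N+:2](=[CH2:4])[CH-:6][C:8](CC#N)=[C:3](C)[CH3:9]>>C[N:2]([CH3:4])/[CH:6]=[C:8](/CC#N)[C:3](C)=[CH2:9]`: H9-C4 forms and H9-C9 breaks.

As drawn, from left to right, this step is a [1,6] shift of hydrogen from a methyl group, cis to the dipole on the far carbon of the vinyl group, to the methylene end of a vinyl azomethine ylide, giving an N-methyl-1-aminodiene.

What else changes between the two drawings? In the reactant, N2 carries the positive formal charge and is double-bonded to C4, while C6 carries the negative one. C8 bears the cyanomethyl group and is double-bonded to C3, and C3 bears the methyl carbon C9 that gives up H9. Across the step, N2-C4 drops to a single bond and C3-C8 drops to a single bond. C8-C6 rises to a double bond, and so does C9-C3. The product has no formal charges, and C4 is now a methyl group on N2.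

Which geometries stand behind the energies? The saddle point and the minima on both sides were optimised at B3LYP-D3(BJ)/def2-SVP, and every other level is a single point on those geometries. Two questions are open: how high is the barrier at the geometry's own level, and how far does it differ at the others?

Energies are given in electronic energy at B3LYP-D3(BJ)/def2-SVP in the gas phase and a barrier is counted from the reactant at its lowest located minimum, unless something else is named. For the passage of H9 from C9 to C4, the calculation finds a 3.6 kcal/mol barrier at B3LYP-D3(BJ)/def2-SVP in the gas phase, in electronic energy, above the reactant at its lowest located minimum.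

What do the four single points give for this saddle point? The first yields a 5.8 kcal/mol barrier at B3LYP-D3(BJ)/def2-TZVP//B3LYP-D3(BJ)/def2-SVP in the gas phase, in electronic energy, above the reactant at its lowest located minimum. The second brings a 4.1 kcal/mol barrier at PBE0-D3(BJ)/def2-TZVP//B3LYP-D3(BJ)/def2-SVP in the gas phase, in electronic energy, above the reactant at its lowest located minimum. Next stands a 6.8 kcal/mol barrier at M06-2X/def2-TZVP//B3LYP-D3(BJ)/def2-SVP in the gas phase, in electronic energy, above the reactant at its lowest located minimum. The fourth yields a 6.3 kcal/mol barrier at M06-2X/6-311+G(d,p)//B3LYP-D3(BJ)/def2-SVP in the gas phase, in electronic energy, above the reactant at its lowest located minimum.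

How does the product stand against the reactant, level by level? The geometry's own level returns a -22.2 kcal/mol reaction energy at B3LYP-D3(BJ)/def2-SVP in the gas phase, in electronic energy, between the reactant and the product, each at its lowest located minimum. The single points then give a -21.4 kcal/mol reaction energy at B3LYP-D3(BJ)/def2-TZVP//B3LYP-D3(BJ)/def2-SVP in the gas phase, in electronic energy, between the reactant and the product, each at its lowest located minimum. Next comes a -21.2 kcal/mol reaction energy at PBE0-D3(BJ)/def2-TZVP//B3LYP-D3(BJ)/def2-SVP in the gas phase, in electronic energy, between the reactant and the product, each at its lowest located minimum. After that stands a -24.4 kcal/mol reaction energy at M06-2X/def2-TZVP//B3LYP-D3(BJ)/def2-SVP in the gas phase, in electronic energy, between the reactant and the product, each at its lowest located minimum. The fourth brings a -24.7 kcal/mol reaction energy at M06-2X/6-311+G(d,p)//B3LYP-D3(BJ)/def2-SVP in the gas phase, in electronic energy, between the reactant and the product, each at its lowest located minimum.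

How far does each barrier lie from the one at the geometry's own level? Taking the levels in the same order, from B3LYP-D3(BJ)/def2-SVP to B3LYP-D3(BJ)/def2-TZVP//B3LYP-D3(BJ)/def2-SVP the barrier, counted from the reactant at its lowest located minimum, rises by 2.2 kcal/mol; both barriers are in electronic energy in the gas phase. Next, from B3LYP-D3(BJ)/def2-SVP to PBE0-D3(BJ)/def2-TZVP//B3LYP-D3(BJ)/def2-SVP the barrier, counted from the reactant at its lowest located minimum, moves by 0.5 kcal/mol: the two values count as about the same; both barriers are in electronic energy in the gas phase. Then, from B3LYP-D3(BJ)/def2-SVP to M06-2X/def2-TZVP//B3LYP-D3(BJ)/def2-SVP the barrier, counted from the reactant at its lowest located minimum, rises by 3.2 kcal/mol; both barriers are in electronic energy in the gas phase. Finally, from B3LYP-D3(BJ)/def2-SVP to M06-2X/6-311+G(d,p)//B3LYP-D3(BJ)/def2-SVP the barrier, counted from the reactant at its lowest located minimum, rises by 2.7 kcal/mol; both barriers are in electronic energy in the gas phase.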